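Question: when acetonitrile and propane are taken over two computed steps to an amine with a terminal double bond, which bonds change in each step, what does each saddle point look like, and how high do the barriers and the heights of this chain of steps come out?

Answer. The starting side holds two molecules. One is acetonitrile, `CC#N`, with labels `C[C:1]#[N:9]`: a methyl group on the nitrile carbon C1, which is triply bonded to N9. C1 and N9 bear no hydrogen. Its partner is propane, `CCC`, with labels `[CH3:8][CH2:7][CH3:10]`: the middle carbon C7 stands between the two methyl carbons C8 and C10. H7 sits on C7, H10 on C10 and H8 on C8. The drawing has no bond between the two molecules.

Which of several like atoms carries a label into the next step is our convention, no finding; otherwise an atom keeps its label throughout. From the first structure to the last, by the labels: H7-C1, H10-N9, C1-C10 and N9-H8 are there at the end and were not at the start; C7-H7, C10-H10 and C8-H8 were there at the start and are not at the end.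

Three things are open. Which of these changes belongs to which step? How far has each bond come at its saddle point? How high is each barrier?

In step 1 H7-C1 and H10-N9 form and C7-H7 and C10-H10 break. Two bonds form and two break, and all four are bonds to hydrogen. On the reactant side H7 and H10 sit on the neighbouring carbons C7 and C10 of propane; on the product side they sit on C1 and N9. With H7 gone from C7 and H10 gone from C10, C7-C10 rises to a double bond. The products are propene, `C=CC`, labelled `[CH3:8][CH:7]=[CH2:10]`, and the imine `[H]/N=C/C`, labelled `C/[CH:1]=[N:9]/[H]`. In propene C8 keeps its three hydrogens, H8 among them, as the methyl group next to the new double bond. In the imine the carbon-nitrogen bond is drawn double where the nitrile had it triple, C1 bears the former H7 and a methyl group, and N9 bears the former H10.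

At the transition state the reacting atoms C1, H7, C7, C10, H10 and N9 form a ring of six atoms. How are the four bonds to hydrogen stretched in that ring? The optimised structure has H7-C1 at 1.28 Å and H10-N9 at 1.34 Å and C7-H7 at 1.47 Å and C10-H10 at 1.33 Å at the saddle point of step 1. In this text, by bond order is meant the Wiberg bond order in the IAO basis, by charge the IAO charge, at B3LYP-D3(BJ)/def2-SVP on the data set's geometries. For the two forming bonds the calculation finds an H7-C1 bond order of 0.55 at the saddle point of step 1 and an H10-N9 bond order of 0.44. The two breaking bonds stand at a C7-H7 bond order of 0.38 and a C10-H10 bond order of 0.48. The two heavy-atom bonds of the ring show a C7-C10 bond order of 1.35 and a C1-N9 bond order of 2.26.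

How high is this saddle point? All energies here are electronic energies, without zero-point or thermal corrections, at B3LYP-D3/TZVP in the gas phase; a barrier counts from the side before its step, each molecule optimised on its own. The RGD1 data set reports no path followed from any of these saddle points at a DFT level: it tied each to its reaction by a trained classifier; the energies, at B3LYP-D3/TZVP, are the set's; the bond orders and charges, at B3LYP-D3(BJ)/def2-SVP on its geometries, are ours. The calculation assigns this double hydrogen transfer a barrier of 54.6 kcal/mol for step 1. Between its two sides it gives a reaction energy of 22.3 kcal/mol for step 1. The way back has a reverse barrier of 32.3 kcal/mol for step 1.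

The second step takes propene and the imine as its reactants. In step 2 C1-C10 and N9-H8 form and C8-H8 breaks. Two bonds form and one breaks. C10, the methylene end of propene's double bond, is bonded to the imine carbon C1 on the product side, and the former H8 sits on N9 where the reactant side has it on the methyl carbon C8. C10-C7 drops to a single bond, C7-C8 rises to a double bond, and C1-N9 drops to a single bond. The product is one molecule, `C=CCC(C)N`, labelled `C[CH:1]([NH2:9])[CH2:10][CH:7]=[CH2:8]`. C1 is now a carbon with four single bonds: to its methyl group, to the former H7, to N9 and to C10. N9 is an amino nitrogen bearing the former H8 and the former H10. From C1 the carbon skeleton reads C10, C7, C8, with the double bond between C7 and C8. The drawn product has no ring.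

At the transition state the reacting atoms C1, C10, C7, C8, H8 and N9 form a ring of six atoms. What are the distances there? In the optimised geometry one finds C1-C10 at 2.41 Å and N9-H8 at 1.22 Å and C8-H8 at 1.49 Å at the saddle point of step 2. The forming bonds show a C1-C10 bond order of 0.30 and an N9-H8 bond order of 0.55. The breaking bond has a C8-H8 bond order of 0.35. The three bonds that change their order in the drawings carry a C10-C7 bond order of 1.56, a C7-C8 bond order of 1.37 and a C1-N9 bond order of 1.49. Computed for this step is a barrier of 30.4 kcal/mol for step 2. Its two sides differ by a reaction energy of -15.7 kcal/mol for step 2. The way back has a reverse barrier of 46.1 kcal/mol for step 2.

Now the chain's energies as a whole. The numbers do not say that a molecule would take this road: the data set holds each step as an entry of its own, and the joining is ours: one entry's product side is the next entry's reactant side, and its energies in the two entries agree within 0.05 kcal/mol. How is the height of the second saddle point made? The products of step 1 lie 22.3 kcal/mol above the starting molecules; step 2's barrier is 30.4 kcal/mol; so its saddle point lies 52.7 kcal/mol above the starting molecules. Which point stands on top? The highest point of this chain is the saddle point of step 1, 54.6 kcal/mol above the starting molecules. What is the greatest rise? The largest rise from a point of this chain to a later saddle point is 54.6 kcal/mol, from the starting molecules to the saddle point of step 1. Where does the chain stop? This chain ends 6.6 kcal/mol above the starting molecules. What may be said on setting the two steps side by side? Step 1's barrier, 54.6 kcal/mol, is the largest, but the largest rise to step 2's saddle point lies within 3.0 kcal/mol of it: no step of this chain is called the slowest.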